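Two bonds have to be made in `CC/[CH:9]=[N+:8](/C)[CH2-:5].Br[C:2]#[CH:3]>>CC[C@@H:9]1[N:8](C)[CH2:5][CH:3]=[C:2]1Br`: C9-C2 forms and C5-C3 forms, while C9-N8 drops to a single bond and the triple bond C2-C3 becomes a double bond; no bond breaks outright. One partner is a three-atom chain with its charges drawn on neighbouring atoms: C9 is double-bonded to N8, N8 carries the positive charge and a methyl group, and C5 is a methylene end with the negative charge. C9 bears one hydrogen and an ethyl group, drawn trans to the methyl group on N8. The other partner is bromoacetylene, with the bromine on C2 and a hydrogen on C3. The product has a new ring of five atoms, made up of C9, N8, C5, C3 and C2. In it, C9 is a stereocentre bearing the ethyl group, C2 is an alkene carbon bearing the bromine, and N8 is a neutral amine nitrogen.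

Of this reaction's class 33 reactions are computed by us and summarised on a card (the numbers of one class's reactions, counted together); each is, as drawn, a 1,3-dipolar cycloaddition of an azomethine ylide to an alkyne; these reactions all pair an azomethine ylide with a terminal alkyne; the card takes, of each reaction, the path that bonds the substituted carbon of the alkyne to the substituted carbon end of the dipole and takes the dipole in the form with the group on its substituted carbon end trans to its N-methyl group; in all they have 8 to 11 non-hydrogen atoms. A barrier counts from the separated molecules; all energies are electronic, at ωB97M-V/def2-TZVP//B3LYP-D3(BJ)/def2-SVP in the gas phase. The barriers on the card centre on a median of 1.0 kcal/mol and, for eight of ten, stay between -1.0 kcal/mol and 3.8 kcal/mol. For a member left out, the estimate by the others' median lies 1.9 kcal/mol from its calculated barrier on the mean; it comes within two kcal/mol for 58% of the members. This reaction's own estimate, made without it, is 1.1 kcal/mol. Computed, this reaction's barrier comes to -0.1 kcal/mol. Counted from the separated molecules this barrier is negative: the two first bind to a complex, and the saddle point still lies below where they started. Held against the range that eight in ten of the card's barriers fill, this barrier lies inside it. Estimate and calculation lie 1.2 kcal/mol apart, the estimate too high; on the mean the card errs by 1.9 kcal/mol, so this miss is the smaller. The card tells the two forming bonds by their length: in each of its reactions the shorter one and the longer one; at the saddle point, the shorter forming bond (C9-C2 here) measures 2.29 Å to 2.53 Å in eight of ten of the card's reactions, 2.44 Å by the card's estimate and 2.57 Å in the calculation; the longer forming bond (C5-C3 here) measures 2.52 Å to 2.72 Å in eight of ten of the card's reactions, 2.60 Å by the card's estimate and 2.75 Å in the calculation.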